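The reaction is `C[c:5]1[n:7][n:10][cH:11][n:9][n:1]1.C1CC1[CH:6]=[CH2:3]>>C[C@:5]12[N:7]=[N:10][C@H:11]([N:9]=[N:1]1)[C@H:6](C1CC1)[CH2:3]2`. In the azine, C5 carries a methyl group and C11 carries a hydrogen; these two carbons stand opposite each other in the six-membered ring, C5 between N1 and N7, and C11 between N9 and N10. In the alkene, C6 bears the cyclopropyl group and C3 is a methylene end. Two bonds form, C5-C3 and C11-C6, so the methyl-bearing carbon joins the methylene end and the hydrogen-bearing ring carbon joins the carbon with the cyclopropyl group. C3-C6 drops to a single bond, and N1-N9 and N7-N10 are drawn as double bonds in the product. As drawn, from left to right, this step is a Diels-Alder reaction of an azine with an alkene.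

How high is the barrier of this step, and is there one number for it? A barrier is a difference between two energies, that of the saddle point and that of a chosen start, and the energy method is part of the number as well. Energies are given in electronic energy at ωB97M-V/def2-TZVP//B3LYP-D3(BJ)/def2-SVP in the gas phase, unless something else is named, and a barrier is counted from the separated molecules. For this saddle point the calculation finds a barrier in electronic energy above the separated molecules at ωB97M-V/def2-TZVP//B3LYP-D3(BJ)/def2-SVP in the gas phase that comes to 12.9 kcal/mol.

The same saddle point can also be reached from a second start, with the two partners resting together. This start carries a barrier in electronic energy above the complex of the two partners at ωB97M-V/def2-TZVP//B3LYP-D3(BJ)/def2-SVP in the gas phase that comes to 17.9 kcal/mol. How far apart do the two starting points lie on the geometries' own level? Counted from the complex of the two partners the barrier in electronic energy at B3LYP-D3(BJ)/def2-SVP in the gas phase is 6.5 kcal/mol higher than counted from the separated molecules. Keep basis-set superposition in mind: with a double-zeta basis, partners that sit close use each other's basis functions, so the complex and the saddle point both come out a few kcal/mol too low relative to the separated molecules.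

The geometries can also stay fixed while the energy method changes. What does each method give for the one saddle point? In the calculation, with the saddle point and the minima on both sides kept as optimised at B3LYP-D3(BJ)/def2-SVP, the barrier in electronic energy above the separated molecules in the gas phase comes to 9.1 kcal/mol at B3LYP-D3(BJ)/def2-SVP, 8.0 kcal/mol at B3LYP-D3(BJ)/6-31G(d), 8.7 kcal/mol at M06-2X/6-31G(d), 5.5 kcal/mol at PBE0-D3(BJ)/def2-SVP and 12.9 kcal/mol at ωB97M-V/def2-TZVP. Each of these can then be set against the level of the geometry. In one comparison, going from B3LYP-D3(BJ)/def2-SVP to B3LYP-D3(BJ)/6-31G(d)//B3LYP-D3(BJ)/def2-SVP, in electronic energy in the gas phase, lowers the barrier, counted from the separated molecules, by 1.1 kcal/mol. In a second, going from B3LYP-D3(BJ)/def2-SVP to M06-2X/6-31G(d)//B3LYP-D3(BJ)/def2-SVP, in electronic energy in the gas phase, moves the barrier, counted from the separated molecules, by 0.4 kcal/mol, which counts as about the same. In a third, going from B3LYP-D3(BJ)/def2-SVP to PBE0-D3(BJ)/def2-SVP//B3LYP-D3(BJ)/def2-SVP, in electronic energy in the gas phase, lowers the barrier, counted from the separated molecules, by 3.6 kcal/mol.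

Where does the step lead? In the product `C[C@:5]12[CH2:3][C@@H:6](C3CC3)[C@H:11]([N:10]=[N:7]1)[N:9]=[N:1]2`, C5 and C11 are linked by three bridges: two of two nitrogens each, and one made of C3 and C6. For this end of the path the computed energies include a reaction energy in electronic energy between the minima at the two ends of the path at B3LYP-D3(BJ)/def2-SVP in the gas phase that comes to -16.0 kcal/mol. Beside it stands a reaction energy in electronic energy between the minima at the two ends of the path at ωB97M-V/def2-TZVP//B3LYP-D3(BJ)/def2-SVP in the gas phase that comes to -21.2 kcal/mol.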